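What sits at the reacting atoms? On the reactant side stands the diazo compound `C[CH:9]=[N+:2]=[N-:4]`, whose carbon end C9 carries a methyl group and one hydrogen; the formal positive charge lies on N2 and the formal negative charge on N4. Beside it stands `CCC[C:3]#[N:6]`, whose cyano carbon C3 carries a propyl chain and is joined to N6 by a triple bond. The product side is the single molecule `CCC[C:3]1=[N:6][N:4]=[N:2][C@@H:9]1C`.

As drawn, from left to right, this step is a 1,3-dipolar cycloaddition of a diazo compound to a cyano group.

Which bonds are new on the product side? C9-C3 forms, and N4-N6 forms. These two new bonds close a five-membered ring of C3, N6, N4, N2 and C9, with three nitrogen atoms in a row.

Which bonds are gone? No bond is drawn as broken outright. C9-N2 drops to a single bond, and C3-N6 drops to a double bond.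

What has become of the charges and of C9? The product is drawn with no formal charges, and C9 is a stereocentre of one drawn configuration.

The geometries, the harmonic frequencies and the energies all come from one level, B3LYP-D3(BJ)/def2-SVP in the gas phase; each reaction energy is the difference between the separate, relaxed molecules of the two sides: what the product side has, less what the reactant side has; in this class two molecules become one. The correction of this step is +4.2 kcal/mol: its reaction energy is -12.5 kcal/mol in electronic energy and -8.3 kcal/mol with zero-point energy. Zero-point energy is what vibrations hold even at absolute zero; two molecules end as one, so free motion has turned into further vibrations, and the product side holds more zero-point energy. Across all classes, over 22,029 computed steps in which two molecules become one (none larger than 28 non-hydrogen atoms), the correction has a median of +4.5 kcal/mol, and four in five lie between +3.4 kcal/mol and +5.6 kcal/mol; for a similar step of a class not counted here: add 4.5 kcal/mol to its electronic reaction energy; margin 1.1 kcal/mol. That margin comes from the classes counted, most of them cycloadditions, and holds less often outside them. For the 63 steps counted in this class alone the correction has a median of +4.0 kcal/mol and spans +3.2 kcal/mol to +4.6 kcal/mol in four cases of five; this step lies inside that range. On a further step of the class the estimate of the reaction energy with zero-point energy is its electronic reaction energy plus 4.0 kcal/mol, give or take 0.8 kcal/mol (how far that range reaches from its median); what the margin covers is the correction's spread, not the error of a reaction energy. The coarser rule, worked on this step, gives -8.0 kcal/mol where the calculation has -8.3 kcal/mol: 0.3 kcal/mol apart, inside the coarser rule's margin of 1.1 kcal/mol. With the class known, -12.5 kcal/mol plus 4.0 kcal/mol comes to -8.5 kcal/mol, which leaves 0.2 kcal/mol to the computed -8.3 kcal/mol, inside the class's margin of 0.8 kcal/mol; the nearer estimate is the class's.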